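`Br[C:2](/[CH:6]=[CH:3]\[CH:5]=[CH2:1])=[CH2:7]>>Br[C:2]1=[CH:6][CH:3]=[CH:5][CH2:1][CH2:7]1`

`c1ccc(O[C:2](/[CH:6]=[CH:3]\[CH:5]=[CH2:1])=[CH2:7])cc1>>c1ccc(O[C:2]2=[CH:6][CH:3]=[CH:5][CH2:1][CH2:7]2)cc1`

One class holds both reactions shown: taken from left to right as drawn, either one is a 6 pi electrocyclic ring closure.

The single change between the two structures is the group on C2: a bromine atom in the bromo member, and in the phenoxy member a phenoxy group, bound to C2 through its oxygen, with the phenyl ring on that oxygen. On each left-hand side stands an open chain of six carbon atoms in the sequence C7, C2, C6, C3, C5, C1, with three double bonds and a methylene end at C1 and at C7. On each right-hand side stands a six-membered ring of these carbon atoms, in which C1 and C7 are neighbouring ring methylene units. For both members the right-hand side has one bond that the left-hand side has not: C1-C7, which closes the ring. C1-C5, C3-C6 and C2-C7 each drop to a single bond, so three double bonds are gone; C5-C3 and C6-C2 each rise to a double bond. The changed group stands on C2 on both sides, and C2 is itself an atom whose bonds change. On the left-hand side C2 is next to C7, one of the two atoms of the new bond; on the right-hand side C2 is a ring atom between C6 and C7.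

Reactants and products keep the structures optimised at B3LYP-D3(BJ)/def2-SVP, at whichever level their energy is computed; both reaction energies are defined alike: the difference between the reactant and the product, each at its lowest located minimum, with the left-hand side subtracted; the four reaction energies are electronic energies, computed for the gas phase; two reaction energies within 1.0 kcal/mol of each other are too close to call; otherwise the more negative one is named as the lower.

At B3LYP/def2-SVP the reaction energy of the bromo member is -20.0 kcal/mol and that of the phenoxy member -17.8 kcal/mol; the two differ by 2.2 kcal/mol, with the bromo member the lower.

Taken at B3LYP-D3(BJ)/def2-SVP, the reaction energy is -21.2 kcal/mol in the bromo member's case and -19.0 kcal/mol in the phenoxy member's; the bromo member's reaction energy is the lower of the two, by 2.2 kcal/mol.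

The phenoxy member's reaction energy less the bromo member's equals the energy of an exchange on paper, in which the phenoxy member's reaction runs forwards and the bromo member's backwards.

The step from B3LYP/def2-SVP to B3LYP-D3(BJ)/def2-SVP changes the reaction energy of the bromo member by -1.2 kcal/mol and that of the phenoxy member by -1.2 kcal/mol: the difference stays at +2.2 kcal/mol, the same to the tenth.

The count for this class covers 108 pairs built from 88 reactions: the median shift of a reaction energy is 1.0 kcal/mol in size, the median change of a difference 0.4 kcal/mol; eight in ten differences change by 1.0 kcal/mol or less; a lower member is named at B3LYP/def2-SVP in 78 pairs; at B3LYP-D3(BJ)/def2-SVP that member stays lower in 75, gives way in none, and the call is too close in 3; this pair is part of that count.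

If the pair is a new one of this class, take the difference at B3LYP-D3(BJ)/def2-SVP to be its value at B3LYP/def2-SVP: within 1.0 kcal/mol of that value eight times out of ten; of the 78 ranked pairs the ranking survives in 75; for a single reaction energy the median shift is 1.0 kcal/mol, two times the difference's 0.4 kcal/mol or more; what is measured is the change of level, not the error of either level.

The rule holds exactly here: the difference is the same to the tenth at both settings; at B3LYP/def2-SVP as at B3LYP-D3(BJ)/def2-SVP, the lower reaction energy belongs to the bromo member.

How often such an estimate holds was counted on some computed cases of the class; for further cases it may hold less often.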